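The forecaster pictured the five-membered ring as the seat of everything that would happen in this step. The step as drawn is `CC(C)C[C:5]1=[C:10](F)[C:7](=[O:8])[C:3](=[O:1])[O:2]1>>CC(C)C[C:5]([C:10](F)=[C:7]=[O:8])=[O:2].[C-:3]#[O+:1]`. The step drawn here, read from left to right, is a loss of carbon monoxide from a furan-2,3-dione to an alpha-oxoketene.

The ring holds five atoms: O2, C3, C7, C10 and C5. C5 carries the isobutyl chain and is double-bonded to C10, which carries the fluorine. C7 bears the carbonyl oxygen O8, and C3 bears the carbonyl oxygen O1. C3 sits between O2 and C7, with O1 outside the ring. Two bonds break, O2-C3 and C3-C7, and these are the two ring bonds of C3. The atoms C3 and O1 leave as carbon monoxide, `[C-]#[O+]`, and the remaining four ring atoms open into the chain of `CC(C)C[C:5](=[O:2])[C:10](F)=[C:7]=[O:8]`. In that product O2-C5 rises to a double bond, C10-C5 drops to a single bond and C7-C10 rises to a double bond, with C7 and O8 as the ketene end, while in the carbon monoxide C3-O1 rises to a triple bond.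

The forecaster reasoned that an electron-poor ring with two adjacent carbonyl-type carbons would relax readily into a conjugated alpha-oxoketene and carbon monoxide. It reasoned that the fluorine on C10 would destabilise the incipient ketene through its inductive pull. It judged that this effect should nudge the barrier up slightly. From these points the forecaster inferred a figure for the barrier.

The forecaster argued that the electron flow should be lopsided. It reasoned that the electrons of O2-C3 would pass to the ring fragment and that the electrons of C3-C7 would stay on C3 as the new lone pair. The forecaster concluded that O2-C3 should be the less stretched partner at the transition state, with the oxygen still partly holding the leaving carbon. It expected C3-C7 to be broken to a large degree at that point. The forecaster guessed a distance for each bond from this picture, with the carbon-oxygen bond only moderately lengthened. It reasoned that the forming ketene and ketone would be only partly developed at the saddle point, and that the leaving carbon would be far along on one bond and not on the other. The forecaster concluded that the transition state would be central on the path.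

The energies are the first question for the calculation. The setting, unless another is named: electronic energy, ωB97M-V/def2-TZVP//B3LYP-D3(BJ)/def2-SVP, the gas phase, with a barrier measured from the minimum at the reactant end of the path. Over the whole step the calculation assigns a 19.2 kcal/mol reaction energy at ωB97M-V/def2-TZVP//B3LYP-D3(BJ)/def2-SVP in the gas phase, in electronic energy, between the minima at the two ends of the path. The climb itself comes out as a 30.4 kcal/mol barrier at ωB97M-V/def2-TZVP//B3LYP-D3(BJ)/def2-SVP in the gas phase, in electronic energy, above the minimum at the reactant end of the path. The blind forecast of 33.0 kcal/mol for the barrier in electronic energy above the minimum at the reactant end of the path at ωB97M-V/def2-TZVP//B3LYP-D3(BJ)/def2-SVP in the gas phase lies 2.6 kcal/mol over the calculated value.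

The geometry is the next question. The optimised ring has O2-C3 at 1.39 Å at the reactant end of the path and C3-C7 at 1.56 Å. The saddle-point geometry has O2-C3 at 2.22 Å at the transition state. The forecast of 1.72 Å for O2-C3 is 0.50 Å shorter than the calculated value. For the other ring bond of C3 the optimised structure has C3-C7 at 2.22 Å. The forecast of 2.05 Å for C3-C7 is 0.17 Å shorter than the calculated value.

The bonding comes next. By bond order is meant the Wiberg bond order in the IAO basis, by charge the IAO charge, at B3LYP-D3(BJ)/def2-SVP. In these terms the breaking bonds appear as O2-C3 with a bond order of 0.17 at the transition state and C3-C7 with a bond order of 0.25. Within the remaining chain stand O2-C5 with a bond order of 1.66, C10-C5 with a bond order of 1.13 and C7-C10 with a bond order of 1.45. The two carbonyl ends appear as C3-O1 with a bond order of 2.44 and C7-O8 with a bond order of 2.01.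

The charges of the three atoms around the breaking bonds are the next thing to read. The path begins with O2 with a charge of -0.31 e at the reactant end of the path, C3 with a charge of 0.47 e and C7 with a charge of 0.27 e. The same atoms then appear as O2 with a charge of -0.41 e at the transition state, C3 with a charge of 0.24 e and C7 with a charge of 0.41 e.

The last question is the place of the saddle point on the path. O2-C3 stands at 84% of its change in bond order, and C3-C7 stands at 71% of its change in bond order. The guess that O2-C3 would be the less stretched partner does not hold: it has lengthened more and is further broken than C3-C7. On average the two breaking bonds stand at 78% of their change in bond order. The blind forecast that the transition state would be central does not hold: the transition state is late.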